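Which bonds change in the step `CCC(C)=[C:6]=[O:4].O=[C:2]=[CH:7]Br>>CC/C(C)=[C:6]1\[O:4][C:2](=O)[C@H:7]1Br`, and where does this step stand within its class? In the ketene on the left, C6 is doubly bonded to O4 and to a carbon that bears a methyl group and an ethyl group. In the other ketene, C7 bears a bromine atom and a hydrogen atom and is doubly bonded to C2, which is in turn doubly bonded to an unlabelled oxygen atom. The step drawn here, read from left to right, is a [2+2] cycloaddition of two ketenes to a 4-alkylidene beta-lactone (the diketene type). The product is one molecule with a four-membered ring. On the product side, C7-C6 is a new bond between the two ketenes. C2-O4 is the second new bond, and it closes the ring. Gone are the double bonds between C6 and O4 and between C7 and C2: C6-O4 drops to a single bond, and C7-C2 drops to a single bond. In the product, O4 is the ring oxygen between C6 and C2, and C2 carries the unlabelled oxygen as a carbonyl oxygen outside the ring. C7 carries the bromine atom and the hydrogen atom and is drawn as a stereocentre with a defined configuration. The double bond from C6 to the carbon with the methyl and ethyl groups lies outside the ring and is drawn with a defined geometry. Both levels are run on one set of geometries, from B3LYP-D3(BJ)/def2-SVP; the energies are electronic, in the gas phase; a reaction energy is the difference between the separate, relaxed molecules of the two sides. This step's reaction energy reads -35.9 kcal/mol at B3LYP-D3(BJ)/def2-SVP and -30.0 kcal/mol at B3LYP-D3(BJ)/def2-TZVP, a shift of +5.9 kcal/mol. Within the class, over 134 counted steps, the shift has its median at +6.4 kcal/mol; +5.9 kcal/mol to +7.2 kcal/mol holds eight of ten; this step is among those counted and lies at the lower end of that span. With a further step of this class in hand, add 6.4 kcal/mol to the value at B3LYP-D3(BJ)/def2-SVP, and the result estimates that step's reaction energy at B3LYP-D3(BJ)/def2-TZVP; 0.8 kcal/mol is the margin, as far as that span reaches from the median; such a margin covers the move from one level to the other and says nothing of the error left at the second. For this step the rule yields -35.9 kcal/mol plus 6.4 kcal/mol, that is -29.5 kcal/mol, against -30.0 kcal/mol at B3LYP-D3(BJ)/def2-TZVP, a gap of 0.5 kcal/mol, inside the margin. For steps of this kind the more reliable ωB97M-V/def2-TZVP puts the reaction energy about 7 kcal/mol lower than B3LYP-D3(BJ)/def2-TZVP does, which would make it about -37 kcal/mol for this step.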